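`CC(=O)[C:8]#[N+:3][O-:6].CC(=O)[C:4]#[CH:9]`

Five atoms make up the ring in which everything happens here: C8, N3 and O6 from the acetyl nitrile oxide `CC(=O)[C:8]#[N+:3][O-:6]`, and C4 and C9 from the acetyl alkyne `CC(=O)[C:4]#[CH:9]`. The product is the isoxazole `CC(=O)[c:8]1[n:3][o:6][c:4](C(C)=O)[cH:9]1`, with one acetyl group on C8 and the other on C4, next to the ring oxygen. The whole reaction, with labels, is `CC(=O)[C:8]#[N+:3][O-:6].CC(=O)[C:4]#[CH:9]>>CC(=O)[c:8]1[n:3][o:6][c:4](C(C)=O)[cH:9]1`.

Reading the drawings, two bonds form. C8-C9 forms between the carbon of the nitrile oxide and the terminal carbon of the alkyne, the one that carries the hydrogen. O6-C4 forms between the oxide oxygen and the alkyne carbon that carries the acetyl group. Inside the two partners, the triple bonds give way: C8-N3 and C9-C4 each end up as ring bonds of the isoxazole.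

That leaves the questions a chemist wants answered when planning such a cycloaddition. Do the two new bonds close in one go, or does one run in front of the other? Where on the path does the transition state lie? How high is the climb?

Two conventions are needed to follow the path. For the energies, the level is B3LYP-D3(BJ)/def2-SVP in the gas phase and the energies are given in electronic energy, unless something else is named; a barrier is counted from the complex of the two partners. For the bonds, by bond order is meant the Wiberg bond order in the IAO basis.

Start at the reactant end and look at the two gaps that have to close, carbon to carbon and oxygen to carbon. There, 3% into the stretch of the path in which the bonds change, the electronic energy at B3LYP-D3(BJ)/def2-SVP in the gas phase stands at 8.0 kcal/mol above the complex of the two partners; C8-C9 is 2.37 Å long (bond order 0.10), O6-C4 is 2.80 Å long (0.05).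

The next thing to find is the top of the hill. In the calculation, the transition state comes at 17% of the stretch of the path in which the bonds change. The climb to it comes out as a 10.3 kcal/mol barrier in electronic energy above the complex of the two partners at B3LYP-D3(BJ)/def2-SVP in the gas phase. A single-point check on the same geometries gives a 13.0 kcal/mol barrier in electronic energy above the complex of the two partners at ωB97M-V/def2-TZVP//B3LYP-D3(BJ)/def2-SVP in the gas phase.

Beyond the top, the thing to watch is the pace of each new bond. For the carbon-carbon link, C8-C9 is half changed at 34% of the stretch of the path in which the bonds change. For the oxygen-carbon link, O6-C4 is half changed at 65% of that stretch. As for the sequence, along the path O6-C4 lags behind C8-C9. Is there a resting place between the two closures? According to the computed profile, the path has a single stage.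

What remains is the product end, where the five atoms are joined all the way round and the same two distances can be read again as ring bonds of the isoxazole. At that end, 98% into the stretch of the path in which the bonds change, the electronic energy at B3LYP-D3(BJ)/def2-SVP in the gas phase stands at 64.9 kcal/mol below the complex of the two partners; C8-C9 is 1.45 Å long (bond order 1.18), O6-C4 is 1.48 Å long (1.02).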